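`[CuH:4]<-1(<-[C]2N(C=CN2c2c(cc(C)cc2C)C)c2c(C)cc(C)cc2C)<-[CH2:2]=[CH:1]1[C@H]1CC(=O)c2cc(ccc2N1C(OC)=O)Cl`

On both sides of the step the same nitrogen ring stands on C1, fused to a chlorinated benzene ring and carrying a ketone and, on its nitrogen, a methyl carbamate; no bond of that ring system changes. Cu4 also keeps its hold on C2 throughout. The step runs `[CuH:4]<-1(<-[C]2N(C=CN2c2c(cc(C)cc2C)C)c2c(C)cc(C)cc2C)<-[CH2:2]=[CH:1]1[C@H]1CC(=O)c2cc(ccc2N1C(OC)=O)Cl>>[Cu:4](<-[C]1N(C=CN1c1c(C)cc(C)cc1C)c1c(cc(cc1C)C)C)[CH2:2][CH2:1][C@@H]1N(c2ccc(cc2C(=O)C1)Cl)C(OC)=O`.

What happens here is the shift of a hydride from copper to the inner carbon of a bound alkene. In the starting complex Cu4 holds a dimesityl imidazolylidene carbene, and beside it sit H4 and the alkene C1-C2, held side-on. This alkene ends in a methylene carbon, C2, while C1 carries one hydrogen and the ring system. As the drawing has it, C1-H4 forms, and Cu4-H4 and Cu4-C1 break. The neural network potential OrbMol v2 provided both geometries and energies; the potential was trained to reproduce ωB97M-V/def2-TZVPD, and a small network, taught at that level on copper hydride insertions that leave copper on the inner carbon and on like steps at other metals, but on none that leave copper on the end carbon, corrected both geometries and energies.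

Three matters stay open in the drawing. Which carbon of the alkene ends up with the metal? The drawing fixed the direction of addition, the calculation did not find it, and the direction with Cu4 on C1 is not part of this account. Does the ketone or the carbamate compete for the hydride? Whether the hydride would take another group of the molecule first was not examined. Which spin state applies? The complex was computed as a singlet throughout.

What happens to the bond that H4 leaves? In the first minimum Cu4-H4 is 1.56 Å, at the saddle point 1.62 Å. Does the metal let go of C1 on the way to the saddle point? Cu4-C1 goes from 2.01 Å in the first minimum to 2.02 Å in the transition state. What becomes of the alkene bond? In the first minimum C1-C2 is 1.39 Å, at the saddle point 1.45 Å. What length has the new bond reached by then? C1-H4 is 1.59 Å at the transition state. In the second minimum the former H4 sits on C1, and Cu4 is bonded to the carbene carbon and to C2. No bond lengths are quoted for the end, as too few were checked.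

What does the step cost, and what does it return? The zero is the starting form, with gas-phase electronic energy. The path begins with a climb of 13.5 kcal/mol to the saddle point. A single starting conformer stands behind the barrier. The step ends 20.0 kcal/mol below its start, and the second minimum faces an activation barrier of 33.5 kcal/mol for the way back. Zero-point energy is not part of the electronic energies, and a hydrogen moves in this step. Just this step of the cycle was calculated.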